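`COC(OC)[C@@:7]1(C)[CH2:9][O:2][C:3]1=O>>COC(OC)[C:7](C)=[CH2:9].O=[C:3]=[O:2]`

`C[C@@:7]1(C(F)(F)F)[CH2:9][O:2][C:3]1=O>>C[C:7](C(F)(F)F)=[CH2:9].O=[C:3]=[O:2]`

Read from left to right, both reactions drawn here are of one class: each is a loss of carbon dioxide from a beta-lactone ([2+2] cycloreversion to an alkene).

What stays the same in both reactions is the ring and what happens to it. Each reactant is a lactone whose four-membered ring holds one ring oxygen and a carbonyl group. The ring atoms run C7, C9, O2, C3 and back to C7: C7 is a quaternary carbon, C9 a methylene carbon, O2 the ring oxygen and C3 the carbonyl carbon. Two bonds of the ring break, C7-C3 and C9-O2, and no new bond forms between atoms that were apart. The two remaining ring bonds, C7-C9 and O2-C3, each rise to a double bond. C3 departs with O2 and its carbonyl oxygen as carbon dioxide, while C7 and C9 become the alkene, with C9 as its methylene end. C7 carries a methyl group in both reactions, and this group stays on C7 in the alkene. The one group that is changed also sits on C7. In the dimethoxymethyl member it is a carbon bearing two methoxy groups and one hydrogen; in the trifluoromethyl member it is a carbon bearing three fluorines. It is bonded directly to a reacting atom, and it ends on an alkene carbon.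

The barriers are given at B3LYP-D3(BJ)/def2-SVP, in the gas phase, all of them; each structure is optimised at B3LYP-D3(BJ)/def2-SVP, and the harmonic frequencies are computed on it at the same level; two barriers that lie 1.0 kcal/mol or less apart count as too close to call; the two barriers have the same kind of zero: the reactant at its lowest located minimum; for the free energies every molecule counts as an ideal gas at 1 atm and 298.15 K.

The barriers in electronic energy are 38.7 kcal/mol for the dimethoxymethyl member and 40.2 kcal/mol for the trifluoromethyl member; between the two lies a gap of 1.5 kcal/mol, the dimethoxymethyl member being the lower.

The dimethoxymethyl member comes to a barrier of 35.7 kcal/mol in free energy, the trifluoromethyl member to one of 36.8 kcal/mol, a gap of 1.1 kcal/mol with the dimethoxymethyl member as the lower.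

The barriers move by -3.0 kcal/mol for the dimethoxymethyl member and by -3.4 kcal/mol for the trifluoromethyl member between electronic energy and free energy; with its sign, as the trifluoromethyl member's barrier less the dimethoxymethyl member's, the gap reads +1.5 kcal/mol and then +1.1 kcal/mol: a move of 0.4 kcal/mol.

Taking the counted pairs of the class together, 196 pairs of 106 reactions, the median size of a barrier's move is 3.1 kcal/mol, that of a gap's move 0.3 kcal/mol; 0.7 kcal/mol or less is the move of eight gaps in ten; 151 of the pairs have a gap that is called in electronic energy: in free energy the order is kept in 142 of these, turned round in none and too close to call in 9; this pair is one of those counted.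

As for a further pair of this class, the gap in free energy is estimated as the gap in electronic energy, plus or minus 0.7 kcal/mol in eight cases of ten; against a gap's 0.3 kcal/mol, a barrier's own median move is 3.1 kcal/mol: twice as much or more; these numbers leave aside how near the harmonic treatment comes to the truth.

For this pair the gap's move is 0.4 kcal/mol: within the 0.7 kcal/mol that covers eight cases of ten; the order of the two holds, with the dimethoxymethyl member the lower in electronic energy as in free energy.

How often such an estimate holds was counted on some computed cases of the class; for further cases it may hold less often.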